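Student: How far along its path does the saddle point of this step lie, and does the step go with the rest of its class?

Tutor: Start with the groups at the reacting atoms, as the drawing has them: `Fc1cccc([N:9]=[N+:2]=[N-:3])c1.C[C:7]#[C:1]Br>>C[c:7]1[n:9](-c2cccc(F)c2)[n:2][n:3][c:1]1Br`. The azide is `[N-:3]=[N+:2]=[N:9]c1cccc(F)c1`. Its chain of three nitrogens runs N9, N2, N3. N9 carries the aryl ring, N2 in the middle bears the formal positive charge, and N3 at the free end bears the formal negative charge. The aryl ring is a benzene ring with a fluorine atom meta to the carbon that holds N9, two ring bonds from that carbon. The alkyne is `C[C:7]#[C:1]Br`. Its two reacting carbons are C7 and C1, joined by the triple bond. C7 carries a methyl group and C1 carries a bromine atom.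

The step drawn here, read from left to right, is a 1,3-dipolar cycloaddition of an azide to an alkyne.

Now follow the atoms into the product, `C[c:7]1[c:1](Br)[n:3][n:2][n:9]1-c1cccc(F)c1`. Two bonds form, N9-C7 and N3-C1. N9-C7 ties the nitrogen with the aryl ring to the carbon with the methyl group, and N3-C1 ties the free end of the azide to the carbon with the bromine atom. The product holds a five-membered ring of three nitrogens and two carbons. Going round it, one meets N9, N2, N3, C1 and C7, and then N9 again. No bond breaks in this step as drawn. N9-N2 and N2-N3 are double bonds in the azide and ring bonds in the product, and C7-C1 is a triple bond in the alkyne and a ring bond in the product. The substituents stay where they were: the aryl ring on N9, the methyl group on C7, the bromine atom on C1. In the product the aryl ring and the methyl group therefore stand on neighbouring ring atoms, and the bromine atom stands on the ring carbon next to N3. The formal charges on N2 and N3 are gone, and the product is drawn neutral. To place the saddle point, the path was followed from it down to both ends.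

How far a bond has come means the share that it has made of its change in Wiberg bond order between the path's two ends; energies are electronic, at B3LYP-D3(BJ)/def2-SVP, in the gas phase, counted from the complex of the two partners. 22.7 kcal/mol is the barrier, -65.4 kcal/mol the reaction energy. At the saddle point N9-C7 measures 2.29 Å (bond order 0.23) and N3-C1 measures 2.14 Å (bond order 0.31). There the two forming bonds have come 21% of their way on the mean; in its class, 145 steps computed alike, the median is 22% and eight of ten lie between 21% and 24%: this step lies at the lower edge of that span. These steps split at their median reaction energy, -66.6 kcal/mol: the more downhill half has its saddle points at a median of 21%, the other half at 22%: in this class the two halves do not part clearly; this step is of the less downhill half. Taken class by class, 87 classes computed alike: the classes' saddle points lie at a median of 27% in the third with the most downhill median reaction energies (-107.9 kcal/mol to -31.5 kcal/mol), 39% in the middle third, 51% in the third at the uphill end (-9.5 kcal/mol to +39.7 kcal/mol); this step's class, at -66.6 kcal/mol, belongs to the first third; for related steps textbooks know this direction, the more downhill the earlier the saddle point, as the Hammond postulate.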